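A: We stand at the reactant end of the path, and no bond has started to change. The reaction as drawn is `O=[N+]([O-])c1ccc(/[CH:5]=[CH:6]/[O:4][CH2:8][CH:1]=[CH2:3])cc1>>O=[N+]([O-])c1ccc([C@@H:5]([CH2:3][CH:1]=[CH2:8])[CH:6]=[O:4])cc1`.
B: What class of step is that?
A: As drawn, from left to right, this step is a Claisen-type [3,3]-sigmatropic rearrangement of an allyl vinyl or allyl aryl ether, sulfide or amine.
B: Read the reactant for me, atom by atom.
A: A benzene ring carries a nitro group and, opposite it, C5. C5 is double-bonded to C6, C6 is bonded to O4, O4 to C8, C8 to C1, and C1 is double-bonded to C3. So C5, C6, O4, C8, C1 and C3 make a chain of six atoms, with a double bond at each end and O4 and C8 at its centre.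
B: And the product?
A: C5 now holds the benzene ring, a hydrogen, C6 and C3. C6 is an aldehyde carbon, double-bonded to O4. C3 is bonded on to C1, and C1 is double-bonded to C8, a terminal methylene. O4 and C8 are no longer bonded.
B: Which bonds does that change?
A: C5-C3 forms and O4-C8 breaks. C6-O4 rises to a double bond and C8-C1 rises to a double bond, while C5-C6 drops to a single bond and C1-C3 drops to a single bond.
B: Those are the drawn changes. I want them followed along the path, so name your terms.
A: The setting, unless another is named: electronic energy, B3LYP-D3(BJ)/def2-SVP, the gas phase, with a barrier measured from the minimum at the reactant end of the path. Throughout, bond orders are Wiberg bond orders in the IAO basis.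
B: Where do C5-C3 and O4-C8 stand on the climb?
A: 25% of the way along the stretch of the path in which the bonds change, the electronic energy at B3LYP-D3(BJ)/def2-SVP in the gas phase lies 28.1 kcal/mol above the minimum at the reactant end of the path; C5-C3 measures 2.58 Å (bond order 0.13), O4-C8 measures 1.85 Å (0.54).
B: How high is the saddle point?
A: The calculation gives a barrier that comes to 30.0 kcal/mol above the minimum at the reactant end of the path, in electronic energy at B3LYP-D3(BJ)/def2-SVP in the gas phase. Beside it stands a barrier that comes to 36.1 kcal/mol above the minimum at the reactant end of the path, in electronic energy at ωB97M-V/def2-TZVP//B3LYP-D3(BJ)/def2-SVP in the gas phase. The reacting atoms there form a ring of six atoms, in the boat shape.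
B: Where does the transition state lie along the stretch?
A: 38% of the stretch of the path in which the bonds change lies before the transition state.
B: Is that early or late by the bond orders?
A: Early or late is judged here by the bond orders: on average the two forming and breaking bonds have come 44% of their way at the transition state (early under 40%, late over 60%), which makes it central; the place on the way, in per cent of the stretch, is a second measure.
B: Do C5-C3 and O4-C8 change together or one after the other?
A: Along the path O4-C8 changes before C5-C3.
B: Which of the two has come further at the transition state?
A: At the transition state, C5-C3 is less advanced than O4-C8.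
B: And where along the stretch is each of them half changed?
A: O4-C8 is half changed at 30% of the stretch of the path in which the bonds change, and C5-C3 is half changed at 58% of that stretch. The path runs in one stage.
B: Now stay with C5 and C3, and with O4 and C8, at the close of the stretch. What do the distances look like there?
A: 96% of the way along the stretch of the path in which the bonds change, the electronic energy at B3LYP-D3(BJ)/def2-SVP in the gas phase lies 4.7 kcal/mol above the minimum at the reactant end of the path; C5-C3 measures 1.66 Å (bond order 0.89), O4-C8 measures 2.57 Å (0.02). From the point at 96% of that stretch the energy has 15.0 kcal/mol yet to fall to the minimum at the product end of the path. The step as a whole has a reaction energy that comes to -10.3 kcal/mol between the minima at the two ends of the path, in electronic energy at B3LYP-D3(BJ)/def2-SVP in the gas phase.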